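A: Read the groups off the step as drawn, `[c:8]1([O-:6])c(cccc1)/N=C/c1c(=O)c2ccccc2oc1.C[CH2:2][Br:5]>>C[CH2:2][O:6][c:8]1c(cccc1)/N=C/c1coc2ccccc2c1=O.[Br-:5]`: O6 carries the negative charge and sits on ring carbon C8, whose neighbour in the ring bears the imine nitrogen; C2 carries a methyl group and Br5.
B: What else stands on the reacting atoms?
A: Two hydrogens on C2, and Br5 has no other bond.
B: Which bonds must change?
A: O6-C2 forms and C2-Br5 breaks. In the product O6 bears an ethyl group and Br5 is a bromide ion. The step is a displacement of halide from an alkyl halide by an aryloxide.
B: How high is the barrier, then? Does that number keep its value when the kind of energy changes, and when the zero of the count moves?
A: For the numbers here, energies are gas-phase electronic energy, counted from the separate molecules, unless said otherwise. OrbMol v2 (a neural network potential) provided both energies and geometries. The calculation gives the step a 3.8 kcal/mol barrier, in electronic energy, above the isolated molecules. A single starting conformer stands behind the barrier.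
B: That is the bare electronic energy. Which kind of energy stands beside it?
A: Free energy, with the low modes treated after Grimme. In that treatment the entropy of each vibration lies between that of a harmonic oscillator and that of a free rotor, the softer vibrations closer to the rotor, while zero-point energy and enthalpy stay harmonic. The step then shows a 16.6 kcal/mol barrier, in free energy (low modes after Grimme, 1 atm and 298 K), above the isolated molecules. The barrier counted from the separate molecules climbs by 12.8 kcal/mol as free energy takes the place of electronic energy.
B: Now the zero. Separated molecules are one choice; what is the other?
A: The two partners held together as a pair. Electronic energy gives a 14.5 kcal/mol barrier, in electronic energy, above the complex of the two partners. From the two partners' complex the electronic barrier is 10.7 kcal/mol higher than from the isolated molecules.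
B: And in free energy?
A: The step shows a 15.7 kcal/mol barrier, in free energy, above the partners' complex. The potential aims to copy ωB97M-V with def2-TZVPD.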